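The bonds to be made and given up carry their atom labels in the step as drawn: `N#CC[N:3]=[N+:7]=[N-:1].C[Se][CH:6]=[CH2:4]>>C[Se][C@H:6]1[N:3](CC#N)[N:7]=[N:1][CH2:4]1`. As drawn, from left to right, this step is a 1,3-dipolar cycloaddition of an azide to an alkene. N3-C6 and N1-C4 are the two new bonds. What is lost on the way across is double-bond multiplicity: N3-N7 drops to a single bond, and C6-C4 drops to a single bond. On the left stands `N#CC[N:3]=[N+:7]=[N-:1]`, an azide: a chain of three nitrogens, N3, N7 and N1, with a formal plus charge on N7, a formal minus charge on N1 and a cyanomethyl group on N3. Beside it stands `[CH2:4]=[CH:6][Se]C`, methyl vinyl selenide, in which C6 carries one hydrogen and the selenium atom with its methyl group, and C4 is a terminal methylene. On the right stands `C[Se][C@@H:6]1[CH2:4][N:1]=[N:7][N:3]1CC#N`, one neutral molecule with a five-membered ring of three nitrogens and two carbons, and without formal charges. The double bond of that ring joins N7 and N1. The cyanomethyl group and the selenium atom stand on neighbouring ring atoms, N3 and C6. C6 is a stereocentre, drawn with one configuration. A reaction energy is the difference between the separate, relaxed molecules of the two sides; the energies are electronic, in the gas phase; both levels are run on one set of geometries, from B3LYP-D3(BJ)/def2-SVP. For this step the calculation gives a reaction energy of -32.4 kcal/mol at B3LYP-D3(BJ)/def2-SVP and of -25.3 kcal/mol at B3LYP-D3(BJ)/def2-TZVP; the shift is +7.1 kcal/mol. For this class (636 counted steps), the median shift is +6.8 kcal/mol and eight of ten fall between +6.1 kcal/mol and +8.1 kcal/mol; among those counted, this step lies inside that span. As to a further step of the class, the reaction energy at B3LYP-D3(BJ)/def2-TZVP is estimated as the one at B3LYP-D3(BJ)/def2-SVP plus 6.8 kcal/mol, usually to within 1.3 kcal/mol, as far as that span reaches from the median; it is the shift's spread that the margin measures: how near either level comes to the true value is another matter. Worked on this step, -32.4 kcal/mol plus 6.8 kcal/mol makes -25.6 kcal/mol; the calculation at B3LYP-D3(BJ)/def2-TZVP has -25.3 kcal/mol; the two values lie 0.3 kcal/mol apart, inside the margin.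

How often such an estimate holds was counted on some computed cases of the class; for further cases it may hold less often.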